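`CC[N:7]=[N+:4]=[N-:6].C[C:8](C=O)=[CH2:1]`

Can you walk me through how this azide joins this alkene, bond by bond?

Gladly, and we start with the ring of five atoms in which the bonds change: N7, N4, N6, C1 and C8. Three of them come from the azide and two from the alkene. Here is the reaction as drawn: `CC[N:7]=[N+:4]=[N-:6].C[C:8](C=O)=[CH2:1]>>CC[N:7]1[N:4]=[N:6][CH2:1][C@@:8]1(C)C=O`. The step drawn here, read from left to right, is a 1,3-dipolar cycloaddition of an azide to an alkene.

Read the left side slowly. In the azide, N7 carries the ethyl group and is joined to N4, which bears the formal plus charge, and N4 is joined to N6, which bears the formal minus charge. In the alkene, C8 carries a methyl group and the carbonyl group, and its double bond runs to C1, a methylene end.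

Now read the right side. N7 is joined to C8, and N6 is joined to C1. Each end of the azide chain meets one end of the alkene. So two bonds form, N7-C8 and N6-C1, and they close the ring. C8-C1 drops to a single bond, and N7-N4 drops to a single bond. N4 and N6 are drawn with a double bond on both sides. C8 ends up bearing N7, C1, the methyl group and the carbonyl group. The ethyl group, the methyl group and the carbonyl group stand outside the ring.

Before we walk the path, here is how its energies and bonds are counted. What follows is electronic energy at B3LYP-D3(BJ)/def2-SVP in the gas phase, with each barrier counted from the complex of the two partners, wherever nothing else is named. By bond order is meant the Wiberg bond order in the IAO basis.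

Keep your eye on the two new bonds, N7-C8 and N6-C1: the point at 2% of the stretch of the path in which the bonds change has an electronic energy at B3LYP-D3(BJ)/def2-SVP in the gas phase of 7.6 kcal/mol above the complex of the two partners, with 2.56 Å for N7-C8 (bond order 0.04), 2.58 Å for N6-C1 (0.07).

Where does the transition state lie? The transition state comes at 46% of the stretch of the path in which the bonds change.

How high does the energy stand there? The calculation finds a barrier of 17.9 kcal/mol above the complex of the two partners, in electronic energy at B3LYP-D3(BJ)/def2-SVP in the gas phase, and beside it stands a barrier of 22.2 kcal/mol above the complex of the two partners, in electronic energy at ωB97M-V/def2-TZVP//B3LYP-D3(BJ)/def2-SVP in the gas phase.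

Is this transition state early or late? Early or late is judged here by the bond orders: on average the two forming bonds have come 37% of their way at the transition state (early under 40%, late over 60%), which makes it early; the place on the way, in per cent of the stretch, is a second measure.

The path runs in one stage. At the transition state, the carbonyl group on C8 is s-trans, its oxygen lying on the side of its bond to C8 away from the double bond C8-C1.

Look again at N7-C8 and N6-C1: the point at 73% of the stretch of the path in which the bonds change has an electronic energy at B3LYP-D3(BJ)/def2-SVP in the gas phase of 8.4 kcal/mol above the complex of the two partners, with 1.94 Å for N7-C8 (bond order 0.57), 1.67 Å for N6-C1 (0.82). From the point at 73% of that stretch the energy has 25.7 kcal/mol yet to fall to the minimum at the product end of the path. The calculation arrives at a reaction energy that comes to -17.3 kcal/mol between the minima at the two ends of the path, in electronic energy at B3LYP-D3(BJ)/def2-SVP in the gas phase.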